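On seeing `N([C@H](c1ccccc1)C)C(Nc1cc(OC[C:6]#[CH:1])c(cc1)OC)=O.c1(ccc(F)cc1)C[N:3]=[N+:4]=[N-:9]>>c1(OC[c:6]2[cH:1][n:9][n:4][n:3]2Cc2ccc(F)cc2)cc(ccc1OC)NC(N[C@H](c1ccccc1)C)=O`, the forecaster thought that neither partner was strongly activated. The reaction is a cycloaddition of an azide to a terminal alkyne that gives the 1,5-triazole. In the product, C1 is bonded to N9 and C6 to N3, and the benzyl group stands on N3. In the reactant, the alkyne carbon C6 carries the methylene of the ether and C1 carries a hydrogen. The forecaster was given the drawings, the bonds that change, the method and what was asked, and no number. What can be asked of this single case is narrow: how high the barrier is, and how long the two forming bonds are at the transition state.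

The forecaster judged the ether oxygen on the propargyl carbon to be only mildly electron-withdrawing. It reasoned that the fluorobenzyl group would be electronically remote behind its methylene. It expected both partners to behave like the parent alkyl azide and propargyl system. The forecaster reasoned that the main cost would lie in bending the azide and the alkyne away from linearity. That distortion should be only partly repaid by orbital interaction. The forecaster pictured the flexible urea-bearing aryl ether in contact with the fluorobenzyl ring before reaction. That contact should be partly lost at the transition state, which would add to the barrier. Some of it might remain there. On these lines the forecaster guessed a figure for the barrier.

For the geometry, the forecaster expected repulsion between the benzyl group and the propargylic methylene to hold C6-N3 back. N9 should approach C1 freely, and that terminal nitrogen should be the electrophilic end of the dipole toward the alkyne terminus. The forecaster therefore expected C1-N9 to be shorter and C6-N3 to be longer, and it guessed a distance for each.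

The source of both energies and geometries is a neural network potential, OrbMol v2. The potential approximates ωB97M-V with def2-TZVPD. Geometries and energies both include a correction from a small network taught on related steps at the potential's target DFT level. Gas-phase electronic energy is meant, counted from the complex of the two partners. For the two partners, the calculation returns a 26.3 kcal/mol barrier. The blind guess of 23.0 kcal/mol for the barrier lies 3.3 kcal/mol under the calculated value. The step as a whole comes out at a -70.7 kcal/mol reaction energy, from one end of the path to the other. Only one starting arrangement and conformer of the partners was followed.

The saddle point itself comes next. Charges and Wiberg bond orders stem from GFN2-xTB. The two forming bonds show C1-N9 with a bond order of 0.30 in the transition state and C6-N3 with a bond order of 0.24. The alkyne carbons give C1-C6 with a bond order of 2.58. The azide chain carries N3-N4 with a bond order of 1.46 and N4-N9 with a bond order of 2.08.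

Distances offer the second measure of the same atoms. The product structure has C1-N9 of length 1.36 Å at the end of the path and a C6-N3 distance of 1.35 Å at the end of the path. The optimised saddle structure has C1-N9 at 2.10 Å at the saddle point. The guess of 2.05 Å for C1-N9 is 0.05 Å shorter than the calculated value. The other new contact comes in with C6-N3 of length 2.16 Å at the saddle. The forecast of 2.22 Å for C6-N3 is 0.06 Å longer than the calculated value.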